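Notes to self on the ring opening of `C/C=[C:3]1\[N:6]=[CH:7][CH:4]1C` to `CC=[C:3]=[N:6]/[CH:7]=[CH:4]/C`.

Bookkeeping comes at the start. One bond, C4-C3, breaks. No new bond forms anywhere. The other three ring bonds stay in place and change their order. C7-C4 rises to a double bond. C7-N6 drops to a single bond. N6-C3 rises to a double bond. That makes four changing bonds, and the four reacting atoms C3, N6, C7 and C4 are exactly the four-membered ring of the reactant. C3 also carries the ethylidene group outside the ring, and C4 carries a methyl group. In the product, C3 sits in the middle of a cumulated chain: one double bond to the ethylidene carbon, one to N6. The rest of the chain runs from N6 over C7 to C4 as an open propenyl arm.

Questions I want answered when I come back to this. Where along the path does the transition state lie? Do the four bonds change in one go or in separate phases? How long is C4-C3 near the top of the climb, and how much bond order is left in it there? How high is the barrier, and what does a second level of theory say about it? What does the molecule look like near the product end of the bond changes?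

Conventions, so I do not have to look them up again: unless something else is named, an energy here is an electronic energy at B3LYP-D3(BJ)/def2-SVP in the gas phase, and a barrier is counted from the minimum at the reactant end of the path. Also, the bond orders are of Wiberg's kind, in the IAO basis.

Walking the path from the reactant end, C4-C3 is the bond to keep an eye on, being the only one that is cut. The place to look is the middle of the stretch, where the ring is opening. The calculation finds that at 49% of the stretch of the path in which the bonds change the electronic energy at B3LYP-D3(BJ)/def2-SVP in the gas phase is 35.7 kcal/mol above the minimum at the reactant end of the path, with C4-C3 at 2.04 Å (bond order 0.58).

Now the location of the saddle point. According to the calculation, the transition state comes at 55% of the stretch of the path in which the bonds change. In terms of the bonds, judged by how far the bond changes have come, the transition state is central.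

Next, the breaking bond's own progress: the calculation has it that C4-C3 reaches half of its change at 53% of the stretch of the path in which the bonds change.

Then the phases question. As for the four bonds, along the path the bonds change in one stage.

The height of the climb is next. For the ring opening the calculation gives a 36.1 kcal/mol barrier in electronic energy above the minimum at the reactant end of the path at B3LYP-D3(BJ)/def2-SVP in the gas phase. Single points on the same geometries give a 38.7 kcal/mol barrier in electronic energy above the minimum at the reactant end of the path at ωB97M-V/def2-TZVP//B3LYP-D3(BJ)/def2-SVP in the gas phase.

What remains is the far side of the saddle point. There the thing to check is the separation of C4 and C3 and what is left of the bond order between them, close to the end of the bond changes. The calculation shows that at 95% of the stretch of the path in which the bonds change the electronic energy at B3LYP-D3(BJ)/def2-SVP in the gas phase is 24.8 kcal/mol above the minimum at the reactant end of the path, with C4-C3 at 2.38 Å (bond order 0.13).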